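Which bonds change in the step `CC(C)/[CH:6]=[S+:5]/[O-:2].C[C:9](C1CC1)=[CH2:3]>>CC(C)[C@@H:6]1[S:5][O:2][CH2:3][C@@:9]1(C)C1CC1`, and what does the calculation give for its barrier? Two bonds have to be made, C6-C9 and O2-C3, and none has to be broken outright: C6-S5 drops to a single bond, and C9-C3 drops to a single bond. As drawn, from left to right, this step is a 1,3-dipolar cycloaddition of a sulfine (a thiocarbonyl oxide) to an alkene. The sulfine is a chain of three atoms, C6, S5 and O2, with a double bond between C6 and S5 and a single bond between S5 and O2. S5 carries a formal positive charge and O2 a formal negative charge. C6 bears one hydrogen and an isopropyl group. In the alkene, C3 is a methylene end, and C9 bears a methyl group and a cyclopropyl group, whose three-membered ring stays intact as drawn. The new bonds join the carbon end of the sulfine to the substituted alkene carbon, C6 to C9, and the oxygen end to the methylene end, O2 to C3. S5 stands between C6 and O2 on both sides of the reaction, and S5-O2 is drawn single on both sides. At the saddle point the reacting atoms form a ring of five atoms, and the shape is endo. The product is a neutral, saturated five-membered ring containing adjacent sulfur and oxygen atoms. In it, C6 bears the hydrogen and the isopropyl group, C9 is a quaternary carbon bearing the methyl and cyclopropyl groups, and C3 is a methylene group bonded to O2.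
Electronic energies in the gas phase, barriers from the separated molecules; both levels on geometries from B3LYP-D3(BJ)/def2-SVP. From B3LYP/def2-SVP to B3LYP-D3(BJ)/def2-SVP this step's barrier goes from 23.6 kcal/mol to 11.8 kcal/mol: by -11.8 kcal/mol. Eight of ten of the 423 steps of its class computed alike show a move between -12.4 kcal/mol and -8.1 kcal/mol, with a median of -10.3 kcal/mol: this step lies inside that span. Add the class's median to a barrier at B3LYP/def2-SVP: in eight of ten or more of these steps the sum lay within 2.2 kcal/mol of the barrier at B3LYP-D3(BJ)/def2-SVP; on a next step of the class allow for as much. On this step itself 23.6 kcal/mol with the median added gives 13.3 kcal/mol, 1.5 kcal/mol from the 11.8 kcal/mol at B3LYP-D3(BJ)/def2-SVP: within that allowance. A basis as small as def2-SVP describes oxidised sulfur poorly. This step's barrier is better taken from ωB97M-V/def2-TZVP, which on the same geometries gives 23.5 kcal/mol.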